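`C1CCC([C@@H:9]([CH:2]=[CH2:5])[S:1][C:3]#[N:6])C1>>C1CCC(/[CH:9]=[CH:2]/[CH2:5][N:6]=[C:3]=[S:1])C1`

`c1ccc([C@@H:9]([CH:2]=[CH2:5])[S:1][C:3]#[N:6])nc1>>c1ccc(/[CH:9]=[CH:2]/[CH2:5][N:6]=[C:3]=[S:1])nc1`

The pair shown is made of two reactions of a single class: from left to right as drawn, a [3,3]-sigmatropic rearrangement of an allylic cyanate or thiocyanate to an isocyanate or isothiocyanate each time.

The one change between the two structures is the group on C9: a saturated ring of five carbon atoms in the cyclopentyl member, and a ring of five carbon atoms and one nitrogen atom in the 2-pyridyl member, joined to C9 through the ring carbon next to that nitrogen. The left-hand side of each reaction is an allylic thiocyanate. There C9 carries this group, one hydrogen, S1 and C2; S1 is bonded to C3, C3 is joined to N6 by a triple bond, and C2 is joined to the terminal C5 by a double bond. The right-hand side is an allylic isothiocyanate, with the isothiocyanate group on C5. N6-C5 is the new bond, and S1-C9 is lost. C9-C2 rises to a double bond, and C3-S1 rises to a double bond. C2-C5 drops to a single bond, and N6-C3 drops to a double bond. On the left-hand side the group stands on C9, an atom of the bond that is lost. On the right-hand side it stands on C9 again, an atom of the new double bond to C2, two bonds from C5. The ring atoms beyond the point of attachment lie further off on both sides.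

The same structures, those optimised in the gas phase, are used in both media; neither the kind of energy nor the level changes: each number is an electronic reaction energy at B3LYP-D3(BJ)/def2-SVP; which member has the lower, that is the more negative, reaction energy is said only for differences above 1.0 kcal/mol; both reaction energies are defined alike: the difference between the reactant and the product, each at its lowest located minimum, with the left-hand side subtracted. The cyclopentyl member has a reaction energy of -12.3 kcal/mol in the gas phase, the 2-pyridyl member one of -17.3 kcal/mol: a difference of 5.0 kcal/mol, and the 2-pyridyl member lies lower. The reaction energies in a conductor-like polarizable continuum model of toluene are -11.1 kcal/mol (the cyclopentyl member) and -16.4 kcal/mol (the 2-pyridyl member); the difference comes to 5.3 kcal/mol, and the lower value belongs to the 2-pyridyl member. Subtracting the cyclopentyl member's reaction energy from the 2-pyridyl member's gives the energy of a formal exchange: the 2-pyridyl member's reaction forwards, the cyclopentyl member's backwards. Between the gas phase and the conductor-like model of toluene the shifts in reaction energy are +1.2 kcal/mol for the cyclopentyl member, +0.9 kcal/mol for the 2-pyridyl member: the difference goes from -5.0 kcal/mol to -5.3 kcal/mol, a change of 0.3 kcal/mol. In this class, where 205 pairs of 147 reactions are counted, 0.2 kcal/mol is the median size of a difference's change, 1.5 kcal/mol that of a reaction energy's shift; in eight pairs out of ten the change is 0.5 kcal/mol or less; of 151 pairs with a lower member in the gas phase, that member is still the lower in the conductor-like model of toluene in 143, the other one in none, and the call is too close in 8; this pair is part of that count. Looking ahead to the next pair of this class, carry the difference in the gas phase over unchanged; eight times out of ten the difference in the conductor-like model of toluene lies within 0.5 kcal/mol of that; the ranking is kept in 143 of 151 ranked pairs; the 0.2 kcal/mol of a difference compares with 1.5 kcal/mol for a reaction energy on its own: at least double; the accuracy of the continuum model is not what these counts test. Carried over unchanged, this pair's difference would be off by 0.3 kcal/mol, within the 0.5 kcal/mol allowed; the 2-pyridyl member stays the lower member, in the gas phase and in the conductor-like model of toluene.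

How often such an estimate holds was counted on some computed cases of the class; for further cases it may hold less often.

The gas-phase reaction energies are better taken from ωB97M-V/def2-TZVP, which on the same geometries gives -4.4 kcal/mol for the cyclopentyl member and -8.3 kcal/mol for the 2-pyridyl member.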